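`C[CH2:4][NH:5]O.N=[C:7]=[O:8]`

The bonds to be made and broken lie among the labelled atoms C4, N5, C7 and O8 of the reaction `C[CH2:4][NH:5]O.N=[C:7]=[O:8]>>[H]/N=[C:7](/[O:8][CH2:4]C)[NH:5]O`. In this step, as in every member of its class, a carbon-nitrogen bond forms, a carbon-oxygen bond forms, a carbon-nitrogen bond breaks and a carbon-oxygen double bond becomes a single bond; the members are steps that start from two molecules, all from a public data set and recomputed here. Of a structure only the changing bonds, and which of them have an atom in common, decide on membership; 10 non-hydrogen atoms is the largest member's size. One reactant is a hydroxylamine with an ethyl group on its nitrogen: N5 bears a hydrogen, a hydroxyl group and the methylene carbon C4, and C4 carries a methyl group. The other reactant is isocyanic acid, a chain of three heavy atoms in which C7 is doubly bonded both to an imino nitrogen, which carries one hydrogen, and to the terminal oxygen O8. Both reactants are neutral and open-chain as drawn. The new bond N5-C7 joins the nitrogen of the hydroxylamine to the carbon of the acid. The new bond C4-O8 joins the methylene carbon to the oxygen of the acid. C4-N5 breaks, and C7-O8 drops to a single bond. All four changes belong to the same step. At the saddle point the atoms C4, N5, C7 and O8 form a ring of four atoms. In the product the ethyl group stands on O8, N5 bears C7 in its place, and C7 is bonded to three atoms: the imino nitrogen, N5 and O8. One level throughout, B3LYP-D3(BJ)/def2-SVP, geometries and harmonic frequencies included; 298.15 K, ideal gases at 1 atm each; in this class two molecules meet at the saddle point; each barrier is taken from the separated molecules. Zero-point energy, thermal enthalpy and entropy all change on the way up; the first two changes, and minus the temperature times the third, make the electronic barrier a free energy of activation. In free energy the barrier of this step reads 75.6 kcal/mol, in electronic energy 63.7 kcal/mol: they differ by the correction, +11.9 kcal/mol. Taken alone the entropy term amounts to +11.6 kcal/mol; joining two freely moving molecules into one unit at the saddle point trades translation and rotation for vibration. +14.0 kcal/mol is the median correction over 120 of the class's steps, and +11.8 kcal/mol to +15.4 kcal/mol holds four in five of them; the step told here lies inside that range. The rule to carry over: electronic barrier plus 14.0 kcal/mol gives the barrier in free energy, within 2.2 kcal/mol for at least four in five counted steps. 63.7 kcal/mol plus 14.0 kcal/mol makes 77.7 kcal/mol; computed: 75.6 kcal/mol; the gap, 2.1 kcal/mol, lies inside the margin.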